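`CO[C:1]([CH:5]=[CH2:2])=[CH2:3].O=C[C:8](Cl)=[CH2:4]`

Let us begin with the bonds. C2-C4 forms and C3-C8 forms; these are the two new carbon-carbon bonds. Within the diene `CO[C:1]([CH:5]=[CH2:2])=[CH2:3]`, C2-C5 drops to a single bond and C1-C3 drops to a single bond, while C5-C1 rises to a double bond. In the partner `O=C[C:8](Cl)=[CH2:4]`, C4-C8 drops to a single bond. We read the groups off the drawing: the methoxy group sits on C1, and C8 carries both the chlorine and the aldehyde group. In the product `CO[C:1]1=[CH:5][CH2:2][CH2:4][C@@:8](Cl)(C=O)[CH2:3]1` all of these carbons belong to a cyclohexene, and C8 is a stereocentre.

At the saddle point the reacting atoms form a ring of six atoms, the diene is s-cis, and the approach is endo. That structure, and the minima on both sides of it, were optimised at B3LYP-D3(BJ)/def2-SVP in the gas phase. We then keep these structures and ask the other levels for energies on them.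

What is open? How high is the climb from the separated molecules to this saddle point? By how much does that number differ when another level evaluates the same set of structures? We need a convention for the energies now: barriers are counted from the separated molecules; unless something else is named they are given in electronic energy, in the gas phase, at B3LYP-D3(BJ)/def2-SVP.

We take the shifts ahead of the barriers, one level at a time. For the step to the triple-zeta basis with the next hybrid, the calculation finds that, set against B3LYP-D3(BJ)/def2-SVP, PBE0-D3(BJ)/def2-TZVP//B3LYP-D3(BJ)/def2-SVP moves the barrier, counted from the separated molecules, by 0.6 kcal/mol, which counts as about the same, both in electronic energy in the gas phase. Then comes the range-separated level, where, set against B3LYP-D3(BJ)/def2-SVP, ωB97M-V/def2-TZVP//B3LYP-D3(BJ)/def2-SVP raises the barrier, counted from the separated molecules, by 8.4 kcal/mol, both in electronic energy in the gas phase.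

Now we write the barriers themselves on the board, in the same order of levels. Our computed values say that, keeping the structures of the saddle point and of the minima on both sides as B3LYP-D3(BJ)/def2-SVP gave them, the barrier in electronic energy above the separated molecules in the gas phase is 8.4 kcal/mol at B3LYP-D3(BJ)/def2-SVP, 9.0 kcal/mol at PBE0-D3(BJ)/def2-TZVP and 16.8 kcal/mol at ωB97M-V/def2-TZVP.

That leaves the other side of the saddle point. What does ring closure return once both new bonds are made? At the geometry's own level we obtain a reaction energy of -48.4 kcal/mol in electronic energy between the separate, relaxed molecules of the two sides at B3LYP-D3(BJ)/def2-SVP in the gas phase. The second entry on the board is a reaction energy of -51.8 kcal/mol in electronic energy between the separate, relaxed molecules of the two sides at PBE0-D3(BJ)/def2-TZVP//B3LYP-D3(BJ)/def2-SVP in the gas phase. The third entry is a reaction energy of -48.8 kcal/mol in electronic energy between the separate, relaxed molecules of the two sides at ωB97M-V/def2-TZVP//B3LYP-D3(BJ)/def2-SVP in the gas phase.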